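`[Rh+2:4]<-1<-2<-3<-4(<-[c]5(C)[c]4([c]3([c]2(C)[c-]15C)C)C)(<-[n:5]1c(nc(c2c1n(Cc1c(cccc1)Cl)nn2)NCC)-c1cccc[cH:1]1)[O:2]C(C(C)(C)C)=[O:6]`

The organic partner is a phenyl-bearing triazolopyrimidine, held on Rh4 through the ring nitrogen N5, with an ethylamino group on the pyrimidine ring and a chlorobenzyl arm on the triazole nitrogen beside N5. Here is the step: `[Rh+2:4]<-1<-2<-3<-4(<-[c]5(C)[c]4([c]3([c]2(C)[c-]15C)C)C)(<-[n:5]1c(nc(c2c1n(Cc1c(cccc1)Cl)nn2)NCC)-c1cccc[cH:1]1)[O:2]C(C(C)(C)C)=[O:6]>>[Rh+2:4]1<-2<-3<-4<-5(<-[O:2]=C([OH:6])C(C)(C)C)(<-[n:5]6c7n(nnc7c(NCC)nc6-c6cccc[c:1]61)Cc1c(cccc1)Cl)<-[c]1(C)[c]2([c]5([c]3(C)[c-]14C)C)C`

The energies and coordinates come from a neural network potential, OrbMol v2. In the starting complex Rh4 bears pentamethylcyclopentadienyl and pivalate. At the start C1 touches Rh4, although the drawing gives no bond. What happens here is a carbon-hydrogen cleavage at rhodium in which a bound carboxylate takes the hydrogen. By the drawing, Rh4-C1 and H1-O6 form, and C1-H1 breaks. The ring that forms holds Rh4, C1, the phenyl carbon beside C1, the pyrimidine carbon between the ring nitrogens, and N5. In the end drawing the pivalic acid stays on Rh4 through O2, its carbonyl oxygen. The start is the form with one arm of the carboxylate free, and the cost of reaching it from the chelate is left out.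

The forecaster saw the drawing, the type of step and a note on the start, and no number. The forecaster judged the start well prepared, with N5 holding the aryl group by the metal and O6 free to reach H1, so the costly opening of the chelate was already paid and the remaining climb looked modest. The electron-rich methylated ring seemed to leave the metal only moderately electrophilic, while the alkyl group on the carboxylate seemed to make O6 somewhat more basic, which helped. Against this, the forecaster worried that the benzyl arm beside N5 would press toward the methylated ring as the metallacycle closed, and that the aryl group would have to twist into plane with the heterocycle, adding cost to both the saddle point and the end. For the overall energy, a strong metal-aryl bond replacing the carbon-hydrogen bond seemed largely offset by the loss of the anionic oxygen donor, with the neutral acid staying on through its carbonyl O2, leaving the step roughly thermoneutral or a little downhill. At the saddle point the forecaster pictured the metal-carbon bond almost formed, the carbon already being near the metal, and the proton still nearer carbon than O6 or roughly midway.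

Now the calculation. OrbMol v2 aims to copy ωB97M-V/def2-TZVPD, and a small network taught at that level on similar steps corrected the electronic energies. The whole carries a single positive charge, with no counterion. The electronic energies include no zero-point energy, while a hydrogen moves in this step. Gas-phase electronic energy is meant, measured from the starting minimum. The path crosses a saddle point 11.4 kcal/mol above the start. The path started from one starting conformer. On the barrier the forecaster offered 9.0 kcal/mol, which is 2.4 kcal/mol too low. The second minimum sits 6.4 kcal/mol below the first, which leaves a return barrier of 17.8 kcal/mol. The forecast of -3.0 kcal/mol for the end minus the start ended up 3.4 kcal/mol too high.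

Next comes the geometry. At the outset Rh4-C1 is 2.58 Å, at the top 2.22 Å, at the finish 2.03 Å. The forecast of 2.19 Å for Rh4-C1 at the saddle proved 0.03 Å too short. C1-H1 passes from 1.09 Å at the outset to 1.32 Å at the top. The guess for C1-H1 in the transition state, 1.33 Å, came out 0.01 Å too long. At the top H1-O6 is 1.33 Å, at the finish 0.98 Å. The angle C1-H1-O6 measures 163° at the top. The ligand bonds read as follows. At the outset Rh4-N5 is 2.16 Å, at the top 2.14 Å, at the finish 2.12 Å. Rh4-O2 comes to 2.10 Å at the top, against 2.06 Å at the outset and 2.17 Å at the finish. The angle O2-Rh4-C1 measures 100° at the top, and the angle N5-Rh4-C1 runs from 76° at the top to 78° at the finish. Only this step of the cycle was computed.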